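`CC(C)(C1CCCC1)[S@@H+:4][SiH2-:6]`

The bond to be made is Si6-H4 and the bond to be broken is S4-H4, in the reaction `CC(C)(C1CCCC1)[S@@H+:4][SiH2-:6]>>CC(C)(C1CCCC1)[S:4][SiH3:6]`. As drawn, from left to right, this step is a shift of a hydrogen from sulfur to silicon in the Lewis adduct of a silylene with a single thiol molecule, the second half of the insertion into the S-H bond, computed in the gas phase. The reactant, `CC(C)([SH+:4][SiH2-:6])C1CCCC1`, is neutral overall, yet it is drawn with two formal charges on neighbouring atoms: a positive charge on S4 and a negative charge on Si6. S4 carries three substituents: H4, Si6 and a tertiary carbon. That tertiary carbon bears two methyl groups and is joined to one carbon of a saturated ring of five carbons, a cyclopentyl group. Si6 has three bonds as drawn, one to S4 and two to hydrogen, and its formal negative charge marks a lone pair on silicon. S4 also keeps one lone pair in this drawing. H4 starts on S4, and the atom that receives it, Si6, is directly bonded to S4. In the product, `CC(C)([S:4][SiH3:6])C1CCCC1`, the new Si6-H4 bond gives silicon three hydrogens alongside S4. S4 now bears two substituents, the tertiary carbon and Si6, and neither reacting atom carries a formal charge. The two barriers are taken from the reactant at its lowest located minimum; one level serves throughout, B3LYP-D3(BJ)/def2-SVP, for geometries and harmonic frequencies too; free energies are for an ideal gas at 1 atm, 298.15 K; in this class one molecule passes through the saddle point. A Gibbs free energy of activation adds to the electronic barrier the changes in zero-point energy, thermal enthalpy and, times minus the temperature, entropy. In free energy the barrier of this step reads 17.1 kcal/mol, in electronic energy 18.8 kcal/mol: they differ by the correction, -1.7 kcal/mol. 141 steps counted for the class: a median correction of -2.2 kcal/mol, four in five between -2.8 kcal/mol and -1.7 kcal/mol; this step's correction lies at the upper end of that range. With 2.2 kcal/mol taken off, the electronic barrier met the barrier in free energy within 0.6 kcal/mol in at least four of five counted steps; the same serves for a further step of the class. The rule's answer for this step is 16.6 kcal/mol, the calculated barrier 17.1 kcal/mol; they part by 0.5 kcal/mol: inside the margin.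

How often such an estimate holds was counted on some computed cases of the class; for further cases it may hold less often.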